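Take the drawing with me and read it from the left: `O=c1o[cH:2][cH:9][cH:4][cH:6]1.c1ccc([CH:5]=[CH2:3])nc1>>O=C1O[C@H:2]2[CH:9]=[CH:4][C@@H:6]1[CH2:3][C@H:5]2c1ccccn1`. The step drawn here, read from left to right, is a Diels-Alder reaction of a 2-pyrone with an alkene.

What sits on the reacting atoms? In `O=c1o[cH:2][cH:9][cH:4][cH:6]1` you have a six-membered ring that holds one oxygen, and that oxygen is bonded to a carbonyl carbon. C2 is bonded to the ring oxygen, and C6 is bonded to the carbonyl carbon. Between these two ends lie C9 and C4. Each of the four carbons C2, C9, C4 and C6 carries one hydrogen. And the partner? In `c1ccc([CH:5]=[CH2:3])nc1` the reacting carbons are C5 and C3. C5 carries one hydrogen and the pyridine ring, attached through the ring carbon next to the nitrogen, while C3 is a methylene end.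

Which bonds change? Two bonds form: C6-C3 joins the carbonyl side of the ring to the methylene end, and C2-C5 joins the oxygen side to the carbon with the pyridine ring. C3-C5 drops to a single bond. C6-C4 and C9-C2 each drop to a single bond, and C4-C9 rises to a double bond.

What is new in `O=C1O[C@H:2]2[CH:9]=[CH:4][C@@H:6]1[CH2:3][C@H:5]2c1ccccn1`? You now see a six-membered carbon ring made of C2, C9, C4, C6, C3 and C5, bridged across C2 and C6 by the oxygen and the carbonyl carbon. C2 now bears the oxygen and C5, C6 bears the carbonyl carbon and C3, and C5 bears the pyridine ring.

Counted from the separated molecules: electronic energies, gas phase, geometries from B3LYP-D3(BJ)/def2-SVP throughout. The barrier of this step: 18.3 kcal/mol at M06-2X/def2-TZVP; 18.7 kcal/mol at ωB97M-V/def2-TZVP; the move, +0.4 kcal/mol. Eight of ten of the 180 steps of its class computed alike show a move between -0.3 kcal/mol and +0.4 kcal/mol, with a median of +0.1 kcal/mol: this step lies at the upper edge of that span. The class's median move is small, +0.1 kcal/mol, so it is the allowance that counts; take the barrier at M06-2X/def2-TZVP of a next step computed alike and add the median of its class; the barrier at ωB97M-V/def2-TZVP should lie within 0.4 kcal/mol of that: of the steps counted, eight of ten or more bear that out. With nothing added this step's barriers at M06-2X/def2-TZVP and at ωB97M-V/def2-TZVP lie 0.4 kcal/mol apart; the class's median added gives a sum of 18.4 kcal/mol, 0.3 kcal/mol away: within the allowance. This step is itself among the 180 steps counted.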